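In `CO/[CH:7]=[CH:6]\[CH:5]=[CH2:2].C[C:1]#[C:4]C#N>>CO[C@H:7]1[CH:6]=[CH:5][CH2:2][C:4](C#N)=[C:1]1C` two bonds have to be made, C2-C4 and C7-C1. C7 is joined to C1 and C2 to C4, so a ring of six carbon atoms closes. Nothing breaks outright, yet some bonds shift as well: C5-C6 rises to a double bond, C2-C5 drops to a single bond, C6-C7 drops to a single bond, and C4-C1 drops from a triple to a double bond. The alkyne carries a methyl group on C1 and a cyano group on C4. The methoxy group sits on C7, one of the atoms that gains a new bond.

The second reaction is `N#C/[CH:7]=[CH:6]\[CH:5]=[CH2:2].C[C:1]#[C:4]C#N>>C[C:1]1=[C:4](C#N)[CH2:2][CH:5]=[CH:6][C@@H:7]1C#N`: the same carbon chain and the same alkyne `C[C:1]#[C:4]C#N`, with a cyano group on C7 in place of the methoxy group. What does that one swap do to the height of the barrier? Does the change on C7 show up in C7-C1, the bond that grows from that atom, or does it reach C2-C4 across the ring as well? How evenly do the two new bonds grow in each member? And where does each reaction end?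

Energies are given in electronic energy at ωB97M-V/def2-TZVP//B3LYP-D3(BJ)/def2-SVP in the gas phase and a barrier is counted from the separated molecules, unless something else is named. Going by the calculation, from the methoxy member to the cyano member the barrier in electronic energy above the separated molecules at ωB97M-V/def2-TZVP//B3LYP-D3(BJ)/def2-SVP in the gas phase goes up by 1.2 kcal/mol, from 25.3 kcal/mol to 26.5 kcal/mol.

Now to the two saddle points, where the bond orders are of Wiberg's kind, in the IAO basis, at B3LYP-D3(BJ)/def2-SVP. The transition state is early in both members. Start with C7-C1, the bond on the carbon that carries the changed group, then take C2-C4. The two members are about the same in the mean share of their change in bond order that the two forming bonds have made, the share of its change in bond order that C2-C4 has made and the share of its change in bond order that C7-C1 has made, all at the transition state. Set against each other, C2-C4 and C7-C1 are about equally far along at the transition state of the cyano member.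

How evenly do the two new bonds grow? The synchronicity at the transition state of the cyano member, 0.98, is larger than that at the transition state of the methoxy member, 0.91.

The step ends at the ring product, `CO[C@H]1C=CCC(C#N)=C1C` for the methoxy member and `CC1=C(C#N)CC=C[C@@H]1C#N` for the cyano member. Comparing these two ends, the reaction energy in electronic energy between the separate, relaxed molecules of the two sides at ωB97M-V/def2-TZVP//B3LYP-D3(BJ)/def2-SVP in the gas phase for the methoxy member, -59.6 kcal/mol, is lower than that for the cyano member, -58.5 kcal/mol.

One more look at the two barriers: the barrier in electronic energy above the separated molecules at B3LYP-D3(BJ)/def2-SVP in the gas phase for the methoxy member, 20.1 kcal/mol, is lower than that for the cyano member, 21.9 kcal/mol.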